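A: The reactant `O=[c:3]1[o:7][n:2][c:8](-[c:6]2ccc(Br)s2)[o:9]1` is a five-membered ring. C8 carries the bromothienyl group through C6, with N2 and O9 as its ring neighbours. C3 carries the exocyclic oxygen and sits between O7 and O9.

B: And the step itself?

A: As drawn, it is `O=[c:3]1[o:7][n:2][c:8](-[c:6]2ccc(Br)s2)[o:9]1>>O=[C:3]=[O:7].Brc1cc[c:6]([N:2]=[C:8]=[O:9])s1`. C6-N2 forms, and C6-C8, N2-O7 and C3-O9 break. The step drawn here, read from left to right, is a loss of carbon dioxide from a dioxazolone to an isocyanate (the Lossen type).

B: What would one expect for the climb, from the structures alone?

A: The forecaster reasoned that the cost of stretching N2-O7 and the ring carbon-oxygen bond would govern the barrier. It reasoned that the weak N2-O7 bond should keep that cost affordable. The bromothienyl group should be a good migrating group, with its pi system helping the shift onto nitrogen. The forecaster assumed that the migration would add some cost at the transition state.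

B: And the energy of the whole step?

A: Carbon dioxide and an isocyanate conjugated with the thiophene ring should both be very stable products. The forecaster argued that the ring would give up a weak nitrogen-oxygen single bond. It concluded that the cumulated double bonds formed should outweigh the bonds broken.

B: Then let us turn to the calculation. What is the reference?

A: Unless the sentence names something else, read every energy as electronic energy at ωB97M-V/def2-TZVP on geometries from B3LYP-D3(BJ)/def2-SVP in the gas phase and every barrier as measured from the reactant at its lowest located minimum.

B: How high is the saddle point on that footing?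

A: The calculation finds a barrier of 44.1 kcal/mol at ωB97M-V/def2-TZVP//B3LYP-D3(BJ)/def2-SVP in the gas phase, in electronic energy, above the reactant at its lowest located minimum. On the height of the climb, the blind forecast of 32.0 kcal/mol for the barrier in electronic energy above the reactant at its lowest located minimum at ωB97M-V/def2-TZVP//B3LYP-D3(BJ)/def2-SVP in the gas phase proved 12.1 kcal/mol too low.

B: What comes after the bare electronic energy?

A: Zero-point energy is the vibrational energy that a molecule keeps even at absolute zero. That correction leaves a barrier of 41.1 kcal/mol at ωB97M-V/def2-TZVP//B3LYP-D3(BJ)/def2-SVP in the gas phase, in electronic energy with zero-point energy, above the reactant at its lowest located minimum.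

B: And enthalpy?

A: Enthalpy brings a barrier of 41.7 kcal/mol at ωB97M-V/def2-TZVP//B3LYP-D3(BJ)/def2-SVP in the gas phase, in enthalpy, above the reactant at its lowest located minimum.

B: Free energy?

A: The harmonic treatment yields a barrier of 40.0 kcal/mol at ωB97M-V/def2-TZVP//B3LYP-D3(BJ)/def2-SVP in the gas phase, in free energy (harmonic, 1 atm), above the reactant at its lowest located minimum. With low modes after Grimme, the same saddle point shows a barrier of 40.3 kcal/mol at ωB97M-V/def2-TZVP//B3LYP-D3(BJ)/def2-SVP in the gas phase, in free energy (low modes after Grimme, 1 atm), above the reactant at its lowest located minimum.

B: And the standard state?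

A: The molar standard state leaves a barrier of 40.0 kcal/mol at ωB97M-V/def2-TZVP//B3LYP-D3(BJ)/def2-SVP in the gas phase, in free energy (harmonic, 1 M), above the reactant at its lowest located minimum. The Grimme treatment on that state yields a barrier of 40.3 kcal/mol at ωB97M-V/def2-TZVP//B3LYP-D3(BJ)/def2-SVP in the gas phase, in free energy (low modes after Grimme, 1 M), above the reactant at its lowest located minimum.

B: Where does the step lead?

A: The calculation reports a -39.1 kcal/mol reaction energy at ωB97M-V/def2-TZVP//B3LYP-D3(BJ)/def2-SVP in the gas phase, in electronic energy, between the minima at the two ends of the path. Its counterpart is a -44.4 kcal/mol reaction energy at B3LYP-D3(BJ)/def2-SVP in the gas phase, in electronic energy, between the minima at the two ends of the path. Separate molecules give a -36.0 kcal/mol reaction energy at ωB97M-V/def2-TZVP//B3LYP-D3(BJ)/def2-SVP in the gas phase, in electronic energy, between the separate, relaxed molecules of the two sides. The blind forecast of -62.0 kcal/mol for the reaction energy in electronic energy between the separate, relaxed molecules of the two sides at ωB97M-V/def2-TZVP//B3LYP-D3(BJ)/def2-SVP in the gas phase proved 26.0 kcal/mol too low.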